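`CCOc1cccc([C:3]#[N+:6][S-:7])c1.[CH:9]#[CH:2]`

In the nitrile sulfide, C3 carries an aryl ring and is triply bonded to N6, which has a formal positive charge and is joined to S7, a terminal sulfur with a formal negative charge: `CCOc1cccc([C:3]#[N+:6][S-:7])c1.[CH:9]#[CH:2]>>CCOc1cccc(-[c:3]2[n:6][s:7][cH:2][cH:9]2)c1`. The step drawn here, read from left to right, is a 1,3-dipolar cycloaddition of a nitrile sulfide to an alkyne. The aryl ring on C3 is a benzene ring with an ethoxy group in the meta position relative to C3, attached through its oxygen. S7 bears no substituent, and its only neighbour is N6. The alkyne partner is ethyne, `[CH:9]#[CH:2]`, in which C9 and C2 are joined by a triple bond and each carries one hydrogen. Hydrogen is the only substituent on either alkyne carbon. The two reacting ends of the nitrile sulfide are C3 and S7, with N6 between them. As drawn, C3 pairs with C9 and S7 pairs with C2. The two alkyne carbons carry the same substituent, so both ways of pairing give one and the same product. Two bonds form: C3-C9 and S7-C2. In a drawing with localised bonds, C3-N6 drops from a triple to a double bond. In that same drawing, C9-C2 drops from a triple to a double bond. The product, `CCOc1cccc(-[c:3]2[cH:9][cH:2][s:7][n:6]2)c1`, holds a new five-membered ring of C3, N6, S7, C2 and C9 and shows no formal charges. In it, C3 keeps the aryl ring as its substituent, while C9 and C2 each keep their hydrogen. Both barriers are electronic energies in the gas phase, counted from the separated molecules, on geometries from B3LYP-D3(BJ)/def2-SVP. At B3LYP-D3(BJ)/def2-SVP this step's barrier is 7.3 kcal/mol, at B3LYP-D3(BJ)/def2-TZVP 9.4 kcal/mol: a move by +2.1 kcal/mol. In its class, 322 steps computed alike, the same change comes to +2.3 kcal/mol in the median and to between +1.8 kcal/mol and +3.4 kcal/mol in eight of ten: this step lies inside that span. In eight of ten or more of these steps the class's median, added to the barrier at B3LYP-D3(BJ)/def2-SVP, gave the barrier at B3LYP-D3(BJ)/def2-TZVP to within 1.1 kcal/mol: on a next step of the class computed alike allow for that much. On this step itself 7.3 kcal/mol with the median added gives 9.6 kcal/mol, 0.2 kcal/mol from the 9.4 kcal/mol at B3LYP-D3(BJ)/def2-TZVP: within that allowance; with nothing added the two barriers lie 2.1 kcal/mol apart; this step is one of the 322 steps counted.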